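`CC(C)(C)[N+:1](=[CH2:9])[O-:7].O=C(C(F)(F)F)[CH:5]=[CH2:3]`

Two bonds form in this step, C9-C5 and O7-C3, as the reaction drawn in full shows: `CC(C)(C)[N+:1](=[CH2:9])[O-:7].O=C(C(F)(F)F)[CH:5]=[CH2:3]>>CC(C)(C)[N:1]1[CH2:9][C@@H:5](C(=O)C(F)(F)F)[CH2:3][O:7]1`. The step drawn here, read from left to right, is a 1,3-dipolar cycloaddition of a nitrone to an alkene. C9-N1 drops to a single bond, and C5-C3 drops to a single bond. The molecule on the left, `[CH2:9]=[N+:1]([O-:7])C(C)(C)C`, carries a tert-butyl group on N1, the atom with the formal positive charge; N1 is double-bonded to the methylene carbon C9 and single-bonded to O7, the atom with the formal negative charge. The other molecule, `[CH2:3]=[CH:5]C(=O)C(F)(F)F`, has a double bond between C5 and C3: C3 is a methylene end, and C5 carries the trifluoroacetyl group. C9 and O7 are the two ends of the three-atom unit around N1, and C5 and C3 are the two atoms of the double bond. C9 joins C5 and O7 joins C3, so a five-membered ring closes in `CC(C)(C)[N:1]1[CH2:9][C@@H:5](C(=O)C(F)(F)F)[CH2:3][O:7]1`, running N1, C9, C5, C3, O7 and back to N1. The tert-butyl group stays on N1 and the trifluoroacetyl group stays on C5. The path followed here runs through the exo, s-cis transition state, with the trifluoroacetyl group as the reference group on the alkene.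

Unless something else is named, an energy here is an electronic energy at B3LYP-D3(BJ)/def2-SVP in the gas phase and a barrier is counted from the complex of the two partners. The bond orders are of Wiberg's kind, in the IAO basis. The atoms to look at are C9 with C5 and O7 with C3. 26% into the stretch of the path in which the bonds change, the electronic energy at B3LYP-D3(BJ)/def2-SVP in the gas phase stands at 4.6 kcal/mol above the complex of the two partners; C9-C5 is 2.68 Å long (bond order 0.09), O7-C3 is 2.14 Å long (0.24). Do C9-C5 and O7-C3 change together or one after the other? Along the path O7-C3 changes before C9-C5. O7-C3 is half changed at 49% of the stretch of the path in which the bonds change, and C9-C5 is half changed at 70% of that stretch. Along the path the bonds change in one stage.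

Where does the transition state lie? The transition state lies at 53% of the stretch of the path in which the bonds change. Which of the two new bonds has come further there? O7-C3 is further along than C9-C5 at the transition state. The climb to it comes out as an 8.7 kcal/mol barrier in electronic energy above the complex of the two partners at B3LYP-D3(BJ)/def2-SVP in the gas phase. The second value for the same climb is a 9.2 kcal/mol barrier in electronic energy above the complex of the two partners at ωB97M-V/def2-TZVP//B3LYP-D3(BJ)/def2-SVP in the gas phase. Is this transition state early, central or late? Early or late is judged here by the bond orders: on average the two forming bonds have come 42% of their way at the transition state (early under 40%, late over 60%), which makes it central; the place on the way, in per cent of the stretch, is a second measure.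

The same two pairs, C9 with C5 and O7 with C3, are the ones to read once more. 77% into the stretch of the path in which the bonds change, the electronic energy at B3LYP-D3(BJ)/def2-SVP in the gas phase stands at 2.6 kcal/mol above the complex of the two partners; C9-C5 is 2.05 Å long (bond order 0.56), O7-C3 is 1.54 Å long (0.83). From the point at 77% of that stretch the energy has 19.1 kcal/mol yet to fall to the minimum at the product end of the path. The whole step has a reaction energy of -16.5 kcal/mol in electronic energy between the minima at the two ends of the path at B3LYP-D3(BJ)/def2-SVP in the gas phase.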